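On seeing `Cl/[CH:8]=[CH:3]/[O:1][CH2:9][CH:2]=[CH2:5]` set beside `Cl[C@@H:8]([CH2:5][CH:2]=[CH2:9])[CH:3]=[O:1]`, the forecaster thought at once of a sigmatropic shift of an allyl vinyl ether. The drawn structures show what has to happen. O1-C9 breaks, and C8-C5 forms between the chlorine-bearing end of the vinyl unit and the far end of the allyl unit. C3-O1 rises to a double bond and becomes the aldehyde carbonyl, while C8-C3 drops to a single bond. In the allyl part C9-C2 rises to a double bond and C2-C5 drops to a single bond. The six atoms O1, C3, C8, C5, C2 and C9 make up the ring of reacting atoms, and the arrangement treated is the chair.

The forecaster reasoned that the chlorine on C8 should make the vinyl terminus a poorer nucleophile. It expected the barrier to lie somewhat above that of the unsubstituted parent, which it thought to be moderate. The forecaster argued that the trans geometry of the chlorinated double bond would keep this penalty small. For the geometry, the forecaster pictured a saddle point at which the carbon-oxygen bond would be stretched clearly beyond its normal length. It expected the new carbon-carbon contact to be still long at that point. The forecaster judged that the reaction should release much energy because a carbonyl group replaces an enol ether. From that and from the long carbon-carbon contact, the forecaster concluded that the transition state would be early.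

The geometry comes before the energies. In the calculation the path runs in one stage, and the optimised saddle point carries a single imaginary frequency of 433i cm-1. The stretching in that mode is shared between the two bonds: C8-C5 makes up 45% of the stretching of the two forming and breaking bonds in the imaginary mode, and O1-C9 makes up 55% of the stretching of the two forming and breaking bonds in the imaginary mode. The new carbon-carbon contact is the place to begin, with C8-C5 measuring 2.35 Å at the transition state, to be set against C8-C5 measuring 1.53 Å at the product end of the path. The blind forecast of 2.25 Å for C8-C5 at the transition state is 0.10 Å shorter than the calculated value and counts as a hit. The ether bond starts with O1-C9 measuring 1.43 Å at the reactant end of the path, and the saddle point has O1-C9 measuring 1.93 Å at the transition state. For this second distance, the forecast of 1.92 Å for O1-C9 is 0.01 Å shorter than the calculated value and counts as a hit.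

Lengths alone leave open how far the bonding has changed, and here a convention is needed: charges are IAO charges and bond orders are Wiberg bond orders in the IAO basis, at B3LYP-D3(BJ)/def2-SVP. The computed saddle point shows a C8-C5 bond order of 0.30 at the transition state and an O1-C9 bond order of 0.43. Expressed as progress, C8-C5 stands at 30% of its change in bond order, whereas O1-C9 stands at 54% of its change in bond order. The four bonds that only change their order can be read in pairs. On the oxygen side the computed structure has a C3-O1 bond order of 1.40 and a C8-C3 bond order of 1.47; in the allyl part it has a C9-C2 bond order of 1.38 and a C2-C5 bond order of 1.55. The charge on oxygen can be followed as well, from O1 with a charge of -0.33 e at the reactant end of the path to O1 with a charge of -0.40 e at the transition state. For the two forming and breaking bonds as a pair, on average the two forming and breaking bonds stand at 42% of their change in bond order. On where the saddle point lies along the path, the blind forecast that the transition state would be early does not hold: the saddle point is central.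

The energies remain, and their convention is stated once: energies are given in electronic energy at ωB97M-V/def2-TZVP//B3LYP-D3(BJ)/def2-SVP in the gas phase, unless something else is named, and a barrier is counted from the reactant at its lowest located minimum. The two ends of the reaction are separated by a reaction energy in electronic energy between the separate, relaxed molecules of the two sides at ωB97M-V/def2-TZVP//B3LYP-D3(BJ)/def2-SVP in the gas phase that comes to -18.8 kcal/mol. The surroundings were also varied: going from the gas phase to the SMD (solvation model based on density) continuum model of acetonitrile at B3LYP-D3(BJ)/def2-SVP, in electronic energy, moves the barrier, counted from the reactant at its lowest located minimum, by 0.9 kcal/mol, which counts as about the same. The height of the saddle point depends on the functional. One hybrid treatment yields a 26.7 kcal/mol barrier in electronic energy above the reactant at its lowest located minimum at PBE0-D3(BJ)/def2-TZVP//B3LYP-D3(BJ)/def2-SVP in the gas phase. A range-separated one yields a 29.6 kcal/mol barrier in electronic energy above the reactant at its lowest located minimum at ωB97X-D/6-311+G(d,p)//B3LYP-D3(BJ)/def2-SVP in the gas phase. The reference treatment of this discussion arrives at a 30.5 kcal/mol barrier in electronic energy above the reactant at its lowest located minimum at ωB97M-V/def2-TZVP//B3LYP-D3(BJ)/def2-SVP in the gas phase. The blind forecast of 28.5 kcal/mol for the barrier in electronic energy above the reactant at its lowest located minimum at ωB97M-V/def2-TZVP//B3LYP-D3(BJ)/def2-SVP in the gas phase lies 2.0 kcal/mol under the calculated value and counts as a hit.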